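`CCOC(=O)[CH2:8]/[CH:2]=[CH:10]\[CH:11]=[CH:1]/[CH:7]=[CH2:9]>>CCOC(=O)/[CH:8]=[CH:2]/[CH:10]=[CH:11]\[CH:1]=[CH:7]/[CH3:9]`

`Fc1ccc([CH2:8]/[CH:2]=[CH:10]\[CH:11]=[CH:1]/[CH:7]=[CH2:9])cc1>>Fc1ccc(/[CH:8]=[CH:2]/[CH:10]=[CH:11]\[CH:1]=[CH:7]/[CH3:9])cc1`

The pair shown is made of two reactions of a single class: each time, from left to right as drawn, a [1,7]-sigmatropic hydrogen shift.

Same in both reactions: an open chain of seven carbons, in the order C8, C2, C10, C11, C1, C7, C9, and the hydrogen H8, bonded to C8 on the left-hand side and to C9 on the right-hand side. Left-hand side, for the ethoxycarbonyl member and the 4-fluorophenyl member alike: C8 is a saturated carbon holding H8, a second hydrogen and the varied group, and C9 is a methylene end. Right-hand side: C8 holds one hydrogen and the varied group, and C9 is a methyl end with the former H8 among its three hydrogens.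

Bonds, told once for both. H8-C9 is the new bond and H8-C8 is lost. C8-C2, C10-C11 and C1-C7 each rise to a double bond. C2-C10, C11-C1 and C7-C9 each drop to a single bond.

The changed group is the one on C8. In the ethoxycarbonyl member that is an ethoxycarbonyl group, bonded to C8 through its carbonyl carbon. In the 4-fluorophenyl member it is a 4-fluorophenyl ring, bonded to C8 through the ring carbon opposite the one with the fluorine. On the left-hand side the group sits on an atom whose bonds change: C8 is the carbon losing H8. On the right-hand side it sits on the same atom, now one end of the C8-C2 double bond, with C9 at the other end of the chain.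

Gas phase and electronic energy are common to the four reaction energies; right-hand side less left-hand side, taken between the reactant and the product, each at its lowest located minimum: that is either member's reaction energy; which member has the lower, that is the more negative, reaction energy is said only for differences above 1.0 kcal/mol; structures are not part of the comparison: reactants and products are those optimised at B3LYP-D3(BJ)/def2-SVP for both levels.

For the reaction energy at B3LYP/def2-SVP the calculation returns -8.1 kcal/mol for the ethoxycarbonyl member and -8.7 kcal/mol for the 4-fluorophenyl member; the two differ by 0.6 kcal/mol: too close to call.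

At B3LYP-D3(BJ)/def2-SVP, -6.7 kcal/mol is computed as the reaction energy of the ethoxycarbonyl member, -7.8 kcal/mol as that of the 4-fluorophenyl member: a difference of 1.1 kcal/mol, and the 4-fluorophenyl member lies lower.

On paper, the 4-fluorophenyl member's reaction forwards and the ethoxycarbonyl member's backwards add up to an exchange, whose energy is the 4-fluorophenyl member's reaction energy less the ethoxycarbonyl member's.

The shifts from B3LYP/def2-SVP to B3LYP-D3(BJ)/def2-SVP are +1.4 kcal/mol (the ethoxycarbonyl member) and +0.9 kcal/mol (the 4-fluorophenyl member); the difference between the two changes by 0.5 kcal/mol, from -0.6 kcal/mol to -1.1 kcal/mol.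

From 66 reactions of this class 164 pairs were formed and counted: the median shift of a reaction energy is 1.1 kcal/mol in size, the median change of a difference 0.3 kcal/mol; eight in ten differences change by 0.7 kcal/mol or less; for the 92 pairs that can be ranked at B3LYP/def2-SVP, the ranking at B3LYP-D3(BJ)/def2-SVP is the same in 82, reversed in none and too close to call in 10; this pair is one of the pairs counted for the class.

Looking ahead to the next pair of this class, no correction is applied: the difference at B3LYP/def2-SVP is taken over at B3LYP-D3(BJ)/def2-SVP, and eight times out of ten that misses by 0.7 kcal/mol or less; of the 92 ranked pairs the ranking survives in 82; for a single reaction energy the median shift is 1.1 kcal/mol: at least twice a difference's 0.3 kcal/mol; the accuracy of either level is not what these counts test.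

Held against that rule, this pair's difference changes by 0.5 kcal/mol, within the rule's 0.7 kcal/mol; at B3LYP/def2-SVP no lower member can be named, while at B3LYP-D3(BJ)/def2-SVP the 4-fluorophenyl member lies lower.

How often such an estimate holds was counted on some computed cases of the class; for further cases it may hold less often.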